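Note to self, for when I come back to this step. On `[CH2:8]=[CH:7]/[CH:4]=[CH:5]/C` a methyl group sits on C5, one end of the diene, and the other end, C8, is a bare methylene end. On `[CH2:3]=[C:2](F)C=O` the carbon C2 carries a fluorine and a formyl group, while its neighbour C3 is a methylene end. The step as drawn: `C/[CH:5]=[CH:4]/[CH:7]=[CH2:8].O=C[C:2](F)=[CH2:3]>>C[C@@H:5]1[CH:4]=[CH:7][CH2:8][CH2:3][C@@:2]1(F)C=O`.

The step drawn here, read from left to right, is a Diels-Alder reaction.

Reading the labels, C8-C3 forms and C5-C2 forms, and these are the two new bonds. C7-C4 rises to a double bond. C8-C7 drops to a single bond, C4-C5 drops to a single bond, and C3-C2 drops to a single bond. The product has a six-membered ring, with the methyl group on C5 and both the fluorine and the formyl group on C2.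

The saddle point and the minima on both sides were optimised at B3LYP-D3(BJ)/def2-SVP, and every other level below is a single point on those geometries. This saddle point is exo, with the formyl group s-cis to the C3-C2 double bond, and the reacting atoms form a ring of six atoms in it. Two things are open. How high is the barrier at each level? And how far does each of the other levels stand from the geometry's own?

Energies are given in electronic energy at B3LYP-D3(BJ)/def2-SVP in the gas phase and a barrier is counted from the separated molecules, unless something else is named. The geometry's own level puts the step at a 10.0 kcal/mol barrier in electronic energy above the separated molecules at B3LYP-D3(BJ)/def2-SVP in the gas phase. One basis set on, the calculation has a 13.3 kcal/mol barrier in electronic energy above the separated molecules at B3LYP-D3(BJ)/def2-TZVP//B3LYP-D3(BJ)/def2-SVP in the gas phase. One functional on from there, the same saddle point carries a 17.5 kcal/mol barrier in electronic energy above the separated molecules at ωB97X-D/def2-TZVP//B3LYP-D3(BJ)/def2-SVP in the gas phase.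

Now the reaction energies, in the same sequence of levels. The two sides start out with a reaction energy of -45.3 kcal/mol in electronic energy between the separate, relaxed molecules of the two sides at B3LYP-D3(BJ)/def2-SVP in the gas phase. The next basis set brings a reaction energy of -38.0 kcal/mol in electronic energy between the separate, relaxed molecules of the two sides at B3LYP-D3(BJ)/def2-TZVP//B3LYP-D3(BJ)/def2-SVP in the gas phase. The third level in the sequence comes to a reaction energy of -45.8 kcal/mol in electronic energy between the separate, relaxed molecules of the two sides at ωB97X-D/def2-TZVP//B3LYP-D3(BJ)/def2-SVP in the gas phase.

Back to the barrier, this time as shifts against the level of the geometry. Taking the basis set step again, set against B3LYP-D3(BJ)/def2-SVP, B3LYP-D3(BJ)/def2-TZVP//B3LYP-D3(BJ)/def2-SVP raises the barrier, counted from the separated molecules, by 3.3 kcal/mol; both barriers are in electronic energy in the gas phase. For the third level, set against B3LYP-D3(BJ)/def2-SVP, ωB97X-D/def2-TZVP//B3LYP-D3(BJ)/def2-SVP raises the barrier, counted from the separated molecules, by 7.5 kcal/mol; both barriers are in electronic energy in the gas phase.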